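`C/[N+:9]([CH2-:5])=[CH:1]/[C:6](C)=O.C[Se][CH:3]=[CH2:7]>>C[Se][C@@H:3]1[CH2:5][N:9](C)[C@@H:1]([C:6](C)=O)[CH2:7]1`

`C/[N+:9]([CH2-:5])=[CH:1]/C.C[Se][CH:3]=[CH2:7]>>C[Se][C@@H:3]1[CH2:5][N:9](C)[C@@H:1](C)[CH2:7]1`

The two reactions shown share their class: either one, taken from left to right as drawn, is a 1,3-dipolar cycloaddition of an azomethine ylide to an alkene.

The acetyl member and the methyl member have the same alkene on the left-hand side: C3 carries the methylseleno group, and C7 is the bare methylene end of the double bond. Beside it in each stands an azomethine ylide, a chain of three atoms, C5, N9 and C1, with a positive formal charge on N9 and a negative one on C5. The right-hand side of each is one neutral molecule, a five-membered ring of N9, C1, C7, C3 and C5. Two bonds are new there: C1-C7 and C5-C3. C7-C3 drops to a single bond. The double bond between C1 and N9 on the left-hand side is a single bond on the right-hand side, and the two formal charges are gone. The one group that is changed sits on C1. In the acetyl member it is an acetyl group, joined through its carbonyl carbon C6; in the methyl member it is a methyl group. On both sides of each reaction this group stands directly on C1, an atom that gains a new bond. On the right-hand side C1 is a ring carbon next to N9.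

Either member's reaction energy is a difference between the separate, relaxed molecules of the two sides: right-hand side less left-hand side; at neither level is a structure relaxed again: reactants and products stand as optimised at B3LYP-D3(BJ)/def2-SVP; gas phase and electronic energy are common to the four reaction energies; lower means further towards the negative; at 1.0 kcal/mol or less apart, two reaction energies are too close to call.

Taken at B3LYP-D3(BJ)/def2-SVP, the reaction energy is -49.8 kcal/mol in the acetyl member's case and -65.8 kcal/mol in the methyl member's; the two differ by 16.0 kcal/mol, with the methyl member the lower.

At ωB97M-V/def2-TZVP the acetyl member shows a reaction energy of -56.3 kcal/mol, the methyl member one of -70.9 kcal/mol; the two differ by 14.6 kcal/mol, with the methyl member the lower.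

Subtracting the acetyl member's reaction energy from the methyl member's gives the energy of a formal exchange: the methyl member's reaction forwards, the acetyl member's backwards.

Putting ωB97M-V/def2-TZVP in place of B3LYP-D3(BJ)/def2-SVP shifts the acetyl member's reaction energy by -6.5 kcal/mol and the methyl member's by -5.1 kcal/mol; the difference reads -16.0 kcal/mol at B3LYP-D3(BJ)/def2-SVP and -14.6 kcal/mol at ωB97M-V/def2-TZVP and so changes by 1.4 kcal/mol.

For 381 pairs from 354 reactions of the class, this change of level shifts a reaction energy by 6.8 kcal/mol and the difference within a pair by 0.6 kcal/mol, median sizes; in eight pairs out of ten the difference changes by at most 1.3 kcal/mol; a lower member can be named at B3LYP-D3(BJ)/def2-SVP in 298 pairs: at ωB97M-V/def2-TZVP the same member is lower in 265, the other in 1, and the call is too close in 32; that count includes this pair.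

If a further pair from the class is to be judged, the difference at B3LYP-D3(BJ)/def2-SVP serves as the estimate at ωB97M-V/def2-TZVP, to within 1.3 kcal/mol eight times out of ten; of the 298 ranked pairs the ranking survives in 265; one reaction energy alone shifts by 6.8 kcal/mol in the median, at least double the 0.6 kcal/mol of a difference; what is measured is the change of level, not the error of either level.

Held against that rule, this pair's difference changes by 1.4 kcal/mol, outside the rule's 1.3 kcal/mol; at B3LYP-D3(BJ)/def2-SVP as at ωB97M-V/def2-TZVP, the lower reaction energy belongs to the methyl member.

How often such an estimate holds was counted on some computed cases of the class; for further cases it may hold less often.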